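`[CH:5]#[CH:1].c1coc([S:9][OH:6])c1>>c1coc([S@@:9]([CH:1]=[CH2:5])=[O:6])c1`

`[CH:5]#[CH:1].c1cncc([S:9][OH:6])c1>>c1cncc([S@:9]([CH:1]=[CH2:5])=[O:6])c1`

One class holds both reactions shown: taken from left to right as drawn, either one is a syn addition of a sulfenic acid to an alkyne over five centres, giving the vinyl sulfoxide.

The 2-furyl member and the 3-pyridyl member start from the same alkyne, with its carbons C1 and C5. The second molecule on the left-hand side of each is a sulfenic acid, in which S9 carries O6, O6 carries H6, and S9 also carries a ring. The right-hand side of each reaction holds one molecule, the vinyl sulfoxide. In both reactions that molecule has two new bonds, C1-S9 and C5-H6, and O6-H6 is gone. C1-C5 is drawn triple on the left and double on the right; S9-O6 is drawn single on the left and double on the right.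

The one group changed from member to member is the ring. The 2-furyl member has a five-membered ring with one oxygen in it, and the 3-pyridyl member has a six-membered ring with one nitrogen in it. On both sides of each reaction, this ring sits directly on S9, an atom whose bonds change. The ring carbon bonded to S9 stands next to the oxygen in the 2-furyl member; in the 3-pyridyl member, one ring carbon lies between that carbon and the nitrogen.

Both reaction energies are defined alike: the difference between the separate, relaxed molecules of the two sides, with the left-hand side subtracted; lower means more negative or less positive, and a lower member is named only where the two differ by more than 1.0 kcal/mol; the four numbers rest on the structures optimised at B3LYP-D3(BJ)/def2-SVP; the four reaction energies are electronic energies, computed for the gas phase.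

At M06-2X/def2-TZVP, -23.8 kcal/mol is computed as the reaction energy of the 2-furyl member, -27.7 kcal/mol as that of the 3-pyridyl member; the difference comes to 3.9 kcal/mol, and the lower value belongs to the 3-pyridyl member.

The 2-furyl member has a reaction energy of -25.9 kcal/mol at ωB97M-V/def2-TZVP, the 3-pyridyl member one of -30.6 kcal/mol, so that the 3-pyridyl member lies 4.7 kcal/mol lower.

Run the 3-pyridyl member's reaction forwards and the 2-furyl member's backwards, on paper: the energy of that exchange is the 3-pyridyl member's reaction energy less the 2-furyl member's.

The 2-furyl member's reaction energy shifts by -2.1 kcal/mol between M06-2X/def2-TZVP and ωB97M-V/def2-TZVP; the 3-pyridyl member's shifts by -2.9 kcal/mol: the difference goes from -3.9 kcal/mol to -4.7 kcal/mol, a change of 0.8 kcal/mol.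

From 200 reactions of this class 279 pairs were formed and counted: one reaction energy shifts by 2.9 kcal/mol and a pair's difference by 0.2 kcal/mol (median sizes); in eight pairs out of ten the difference changes by 0.7 kcal/mol at most; 184 pairs can be ranked at M06-2X/def2-TZVP, and at ωB97M-V/def2-TZVP the ranking is unchanged in 170, reversed in none and lost, as too close, in 14; the pairs counted for the class include this pair.

For a pair of the class that was not counted, no correction is applied: the difference at M06-2X/def2-TZVP is taken over at ωB97M-V/def2-TZVP, and eight times out of ten that misses by 0.7 kcal/mol or less; of the 184 ranked pairs the ranking survives in 170; a difference changes by 0.2 kcal/mol in the median, a reaction energy on its own shifts by 2.9 kcal/mol: at least twice as much; the 0.7 kcal/mol reflects how the differences scatter, not how accurate either level is.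

This pair: a change of 0.8 kcal/mol in the difference, outside the 0.7 kcal/mol that covers eight pairs in ten; the ranking is the same both times: the 3-pyridyl member lies lower at M06-2X/def2-TZVP and at ωB97M-V/def2-TZVP.

How often such an estimate holds was counted on some computed cases of the class; for further cases it may hold less often.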